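`F[C:6][F:4].CC[C:3]#[C:8]c1cccc(Cl)c1`

Start with what sits on each reacting atom. C6 is the carbene carbon, and it bears two fluorines, one of them F4. C3 is one end of the triple bond and bears an ethyl group. C8 is the other end and bears a benzene ring with a chlorine in the meta position. Neither alkyne carbon carries a hydrogen. The reaction as drawn is `F[C:6][F:4].CC[C:3]#[C:8]c1cccc(Cl)c1>>CC[C:3]1=[C:8](c2cccc(Cl)c2)[C@:6]1(F)[F:4]`.

The step drawn here, read from left to right, is an addition of a singlet carbene to an alkyne (a cyclopropene forms).

Two bonds form, C6-C3 and C6-C8. The drawn product holds a three-membered ring with a double bond in it. The ethyl group stays on C3, the chlorinated ring stays on C8, and C6 keeps both fluorines.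

From these structures the forecaster reasoned that the fluorine lone pairs would feed the empty orbital of the carbene and make it a sluggish electrophile. It expected the alkyne to be a less willing partner than an alkene, and it expected a barrier above that of typical carbene additions to alkenes. The forecaster reasoned that the carbene would lean in unevenly and attack C3 first. It expected positive character to gather on C8 next to the aryl ring. C6-C8 was thought to catch up afterwards as the carbene rotated in. The forecaster judged the transition state to be central, with both new bonds still long. It expected the path to run in one stage, with no intermediate or shoulder.

Now to the calculation. Throughout, energies are given in electronic energy at B3LYP-D3(BJ)/def2-SVP in the gas phase, unless something else is named, and a barrier is counted from the complex of the two partners. For the bonds, by bond order is meant the Wiberg bond order in the IAO basis.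

Watch C6-C3 and C6-C8 on the climb: at 24% of the stretch of the path in which the bonds change the electronic energy at B3LYP-D3(BJ)/def2-SVP in the gas phase is 4.9 kcal/mol above the complex of the two partners, with C6-C3 at 2.14 Å (bond order 0.27), C6-C8 at 2.55 Å (0.19).

Where does the transition state lie? The transition state comes at 29% of the stretch of the path in which the bonds change. The blind forecast that the transition state would be central does not hold: judged by how far the bond changes have come at the transition state, 27% on average (under 40% early, over 60% late), the transition state is early; the per cent of the stretch says where it lies on the way, which is another measure.

How high is that saddle? The calculation gives an 8.9 kcal/mol barrier in electronic energy above the complex of the two partners at ωB97M-V/def2-TZVP//B3LYP-D3(BJ)/def2-SVP in the gas phase. Beside it stands a 5.1 kcal/mol barrier in electronic energy above the complex of the two partners at B3LYP-D3(BJ)/def2-SVP in the gas phase. The blind forecast of 13.0 kcal/mol for the barrier in electronic energy above the complex of the two partners at B3LYP-D3(BJ)/def2-SVP in the gas phase lies 7.9 kcal/mol over the calculated value.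

Do the two new bonds change together or one after the other? C6-C3 is half changed at 38% of the stretch of the path in which the bonds change, and C6-C8 is half changed at 60% of that stretch. The blind forecast that C6-C3 would change before C6-C8 along the path holds: along the path C6-C3 changes before C6-C8. On the number of stages, the forecast that the path would run in one stage holds: along the path the bonds change in one stage.

Past the saddle, look again at C6-C3 and C6-C8: at 75% of the stretch of the path in which the bonds change the electronic energy at B3LYP-D3(BJ)/def2-SVP in the gas phase is 10.3 kcal/mol below the complex of the two partners, with C6-C3 at 1.44 Å (bond order 1.01), C6-C8 at 1.95 Å (0.61). Note that the point at 75% of that stretch is not the path's end: its energy stands 40.4 kcal/mol above the minimum at the product end of the path. The step as drawn carries a -50.7 kcal/mol reaction energy in electronic energy between the minima at the two ends of the path at B3LYP-D3(BJ)/def2-SVP in the gas phase.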